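The ring in which the bonds change has six atoms at the saddle point of the step `CN(C)/[N:7]=[CH:6]\[CH:8](C)[N:4](C)[CH3:3]>>CN(C)[NH:7]/[CH:6]=[CH:8]\C.C[N:4]=[CH2:3]`. Going round it, the reacting atoms are H3, C3, N4, C8, C6 and N7. In the reactant, C8 carries a methyl group and is joined to C6 and to N4, while N4 bears a methyl group and the methyl carbon C3; C6 is doubly bonded to N7, which carries the dimethylamino group. The drawn structures give the changes. N7-H3 forms, C3-H3 breaks and C8-N4 breaks. C3-N4 rises to a double bond, C8-C6 rises to a double bond, and C6-N7 drops to a single bond. One molecule thus gives two: C3 and N4 leave in one product, and C6, C8 and N7 stay in the other.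

The saddle point and the minima on both sides were optimised at B3LYP-D3(BJ)/def2-SVP, and each of the other levels discussed here is a single point on those structures. This discussion concerns that one saddle point and those levels, and it gives no ruling among them. How high is the barrier at the level of the optimisation, and what reaction energy goes with it? What does the dispersion term contribute? How far do the remaining levels lie from the level of the optimisation?

Unless something else is named, an energy here is an electronic energy at B3LYP-D3(BJ)/def2-SVP in the gas phase, and a barrier is counted from the minimum at the reactant end of the path. For the step as drawn, the calculation arrives at a barrier of 58.8 kcal/mol in electronic energy above the minimum at the reactant end of the path at B3LYP-D3(BJ)/def2-SVP in the gas phase. The two ends of the step are separated by a reaction energy in electronic energy between the minima at the two ends of the path at B3LYP-D3(BJ)/def2-SVP in the gas phase that comes to 11.4 kcal/mol.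

The first single point returns a barrier of 60.3 kcal/mol in electronic energy above the minimum at the reactant end of the path at B3LYP/def2-SVP//B3LYP-D3(BJ)/def2-SVP in the gas phase. Beside it stands a reaction energy in electronic energy between the minima at the two ends of the path at B3LYP/def2-SVP//B3LYP-D3(BJ)/def2-SVP in the gas phase that comes to 9.7 kcal/mol. At B3LYP-D3(BJ)/def2-SVP, in electronic energy, the D3(BJ) dispersion term lowers the barrier, counted from the minimum at the reactant end of the path, by 1.5 kcal/mol.

The remaining two single points use other functionals and another basis set. Of these, the first returns a barrier of 68.4 kcal/mol in electronic energy above the minimum at the reactant end of the path at M06-2X/def2-TZVP//B3LYP-D3(BJ)/def2-SVP in the gas phase. Its companion for the two ends is a reaction energy in electronic energy between the minima at the two ends of the path at M06-2X/def2-TZVP//B3LYP-D3(BJ)/def2-SVP in the gas phase that comes to 12.7 kcal/mol. Going from B3LYP-D3(BJ)/def2-SVP to M06-2X/def2-TZVP//B3LYP-D3(BJ)/def2-SVP, in electronic energy in the gas phase, raises the barrier, counted from the minimum at the reactant end of the path, by 9.5 kcal/mol.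

The second of them yields a barrier of 69.3 kcal/mol in electronic energy above the minimum at the reactant end of the path at ωB97M-V/def2-TZVP//B3LYP-D3(BJ)/def2-SVP in the gas phase. With it comes a reaction energy in electronic energy between the minima at the two ends of the path at ωB97M-V/def2-TZVP//B3LYP-D3(BJ)/def2-SVP in the gas phase that comes to 13.0 kcal/mol. Going from B3LYP-D3(BJ)/def2-SVP to ωB97M-V/def2-TZVP//B3LYP-D3(BJ)/def2-SVP, in electronic energy in the gas phase, raises the barrier, counted from the minimum at the reactant end of the path, by 10.5 kcal/mol.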